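`C/[CH:6]=[CH:1]/N.[H]/N=[C:3](/C)[NH2:9]`

Let us start with the bonds. C3-C6 forms, N9-C1 forms, and C3-N9 breaks. We draw the two molecules side by side: the enamine `C/[CH:6]=[CH:1]/N` and the amidine `[H]/N=[C:3](/C)[NH2:9]`. In the enamine, C6 carries a methyl group and C1 carries an amino group. In the amidine, C3 holds a methyl group, an imine nitrogen and the amino nitrogen N9. In the product `[H]/N=[C:3](/C)[C@H:6](C)[CH:1](N)[NH2:9]` the amino group N9 now stands on C1, next to the amino group that was already there, and C3 is attached to C6 with its imine nitrogen and its methyl group unchanged. C1-C6 drops to a single bond. So the two carbons of the enamine are inserted between C3 and N9.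

At the saddle point the reacting atoms C1, C6, C3 and N9 form a ring of four atoms. The geometries, the saddle point's and those of the minima on both sides, were optimised at B3LYP-D3(BJ)/def2-SVP in the gas phase.

What do we want to know? How high is the barrier for this four-membered arrangement? And how does the number differ when we put other levels on these same geometries?

Before any number goes on the board, our convention: energies are given in electronic energy at B3LYP-D3(BJ)/def2-SVP in the gas phase, unless something else is named, and a barrier is counted from the separated molecules. At the geometry's own level the calculation gives a 53.3 kcal/mol barrier in electronic energy above the separated molecules at B3LYP-D3(BJ)/def2-SVP in the gas phase.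

Now we go through the other levels by name. We begin with the one that keeps the basis set, and there we find a 60.9 kcal/mol barrier in electronic energy above the separated molecules at B3LYP/def2-SVP//B3LYP-D3(BJ)/def2-SVP in the gas phase. As for the shift, going from B3LYP-D3(BJ)/def2-SVP to B3LYP/def2-SVP//B3LYP-D3(BJ)/def2-SVP, in electronic energy in the gas phase, raises the barrier, counted from the separated molecules, by 7.6 kcal/mol.

Next we write down a 57.0 kcal/mol barrier in electronic energy above the separated molecules at M06-2X/def2-TZVP//B3LYP-D3(BJ)/def2-SVP in the gas phase. Against our starting level, going from B3LYP-D3(BJ)/def2-SVP to M06-2X/def2-TZVP//B3LYP-D3(BJ)/def2-SVP, in electronic energy in the gas phase, raises the barrier, counted from the separated molecules, by 3.7 kcal/mol.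

One level remains for the board, and it yields a 55.7 kcal/mol barrier in electronic energy above the separated molecules at ωB97M-V/def2-TZVP//B3LYP-D3(BJ)/def2-SVP in the gas phase. For this one, going from B3LYP-D3(BJ)/def2-SVP to ωB97M-V/def2-TZVP//B3LYP-D3(BJ)/def2-SVP, in electronic energy in the gas phase, raises the barrier, counted from the separated molecules, by 2.4 kcal/mol.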